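In the azomethine imine `C[N+:2](=[CH2:8])[N-:3]C(=O)C(F)(F)F`, the central atom N2 carries a methyl group and a formal positive charge. N2 is double-bonded to the methylene carbon C8 and single-bonded to N3. N3 carries a formal negative charge and a trifluoroacetyl group, whose carbonyl carbon is bonded directly to N3. C8 bears two hydrogens and no other substituent. The alkyne `CCOC[C:1]#[CH:7]` has a terminal carbon C7 with one hydrogen. Its inner carbon C1 bears the ethoxymethyl chain, so the ether oxygen stands two bonds from C1.

The two molecules join as drawn in `C[N+:2](=[CH2:8])[N-:3]C(=O)C(F)(F)F.CCOC[C:1]#[CH:7]>>CCOC[C:1]1=[CH:7][N:3](C(=O)C(F)(F)F)[N:2](C)[CH2:8]1`. Two bonds form: C8-C1 joins the methylene carbon to the substituted alkyne carbon, and N3-C7 joins the acylated nitrogen to the terminal alkyne carbon. The ring of the product has five members, two of them nitrogen. Three of its atoms come from the azomethine imine and two from the alkyne. C8-N2 drops to a single bond, and C1-C7, triple in the alkyne, is drawn double in the ring. N3 keeps its trifluoroacetyl group, N2 its methyl group and C1 its ethoxymethyl chain, and the two formal charges are gone. The step drawn here, read from left to right, is a 1,3-dipolar cycloaddition of an azomethine imine to an alkyne. The path runs in one stage.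

Energies and distances along the path come from the calculation. Energies are given in electronic energy at B3LYP-D3(BJ)/def2-SVP in the gas phase and a barrier is counted from the complex of the two partners, unless something else is named. The bond orders are of Wiberg's kind, in the IAO basis and the charges are IAO charges. The pairs of atoms to watch are C8 with C1 and N3 with C7: the point at 26% of the stretch of the path in which the bonds change has an electronic energy at B3LYP-D3(BJ)/def2-SVP in the gas phase of 9.8 kcal/mol above the complex of the two partners, with 2.37 Å for C8-C1 (bond order 0.18), 2.38 Å for N3-C7 (0.16).

Where does the transition state lie? The transition state lies at 36% of the stretch of the path in which the bonds change. How high is it? The calculation finds a 10.9 kcal/mol barrier at B3LYP-D3(BJ)/def2-SVP in the gas phase, in electronic energy, above the complex of the two partners, beside a 14.2 kcal/mol barrier at ωB97M-V/def2-TZVP//B3LYP-D3(BJ)/def2-SVP in the gas phase, in electronic energy, above the complex of the two partners. How far have the two forming bonds come at this saddle point? Early or late is judged here by the bond orders: on average the two forming bonds have come 27% of their way at the transition state (early under 40%, late over 60%), which makes it early; the place on the way, in per cent of the stretch, is a second measure.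

The same four atoms, C8, C1, N3 and C7, are the ones to look at once more: the point at 97% of the stretch of the path in which the bonds change has an electronic energy at B3LYP-D3(BJ)/def2-SVP in the gas phase of 38.0 kcal/mol below the complex of the two partners, with 1.53 Å for C8-C1 (bond order 0.97), 1.55 Å for N3-C7 (0.97). The point at 97% of that stretch is not the path's end: its energy stands 18.1 kcal/mol above the minimum at the product end of the path. The path has a -56.1 kcal/mol reaction energy at B3LYP-D3(BJ)/def2-SVP in the gas phase, in electronic energy, between the minima at the two ends of the path.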